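Look first at what the forecaster had in hand, and at what it lacked. It had the structures, the list of bonds that change, the level, the medium and the question; it had no number of the calculation. You stand in the same place now. The step as drawn is `[H]/N=C(\N)[C:8](O)=[O:6].O[CH2:7][CH2:4][NH2:2]>>[H]/N=C(\N)[C:8](O)([OH:6])[CH2:7]O.[NH:2]=[CH2:4]`. Partner A is `[NH2:2][CH2:4][CH2:7]O`, which bears N2, C4, C7 and H2, and partner B is `[H]/N=C(\N)[C:8](=[O:6])O`, which bears O6 and C8.

What can you read off? In partner A, N2 carries H2 and stands on C4, and C4 is joined to C7, which bears a hydroxyl group. In partner B, C8 is the acid carbon, double-bonded to O6 and joined to the carbon of the amidine group. Two bonds form, C7-C8 and H2-O6. Two break, C7-C4 and N2-H2. C4-N2 rises to a double bond and C8-O6 drops to a single bond. The reacting atoms form a ring of six atoms: C7, C8, O6, H2, N2 and C4.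

What would you guess from that alone? The forecaster pictured H2 moving from N2 to O6 as electron density flowed from nitrogen toward C4. It reasoned that this push would expel C7 as a carbanion-like fragment for C8 to catch. The forecaster judged that cleaving an unactivated carbon-carbon single bond should be costly. It argued that nothing would stabilize the departing fragment apart from the partial bond to C8. The forecaster expected the overall step to be clearly endothermic, so the transition state should be late. It pictured C7-C4 stretched at that point, and it expected H2 to have moved toward O6. The forecaster concluded with a figure for the barrier and a length each for C7-C4 and N2-H2.

Now to the calculation. The level is B3LYP-D3(BJ)/def2-SVP in the gas phase and the energies are given in electronic energy, unless something else is named; a barrier is counted from the separated molecules. Where do the two ends of the step lie? Between them stands a reaction energy of 23.8 kcal/mol in electronic energy between the separate, relaxed molecules of the two sides at B3LYP-D3(BJ)/def2-SVP in the gas phase. How high is the pass? The calculation gives a barrier of 68.4 kcal/mol in electronic energy above the separated molecules at B3LYP-D3(BJ)/def2-SVP in the gas phase. The blind forecast of 55.0 kcal/mol for the barrier in electronic energy above the separated molecules at B3LYP-D3(BJ)/def2-SVP in the gas phase was 13.4 kcal/mol too low.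

What does the pass cost each partner? The electronic distortion energy of partner A at B3LYP-D3(BJ)/def2-SVP in the gas phase, 101.4 kcal/mol, is larger than that of partner B, 21.7 kcal/mol. Against those costs stands an electronic interaction energy of -54.8 kcal/mol between the two distorted partners at the transition state at B3LYP-D3(BJ)/def2-SVP in the gas phase.

Now the geometry, bond by bond, and you begin with the carbon-carbon bond that must go. The optimised path has C7-C4 at 1.54 Å at the reactant end of the path and C7-C4 at 2.55 Å at the transition state. The forecast of 2.15 Å for C7-C4 was 0.40 Å too short. What about the bond from nitrogen to its hydrogen? Here you find N2-H2 at 1.02 Å at the reactant end of the path and N2-H2 at 1.15 Å at the transition state. The forecast of 1.32 Å for N2-H2 was 0.17 Å too long. Then the new bonds: the calculation has C7-C8 at 2.25 Å and H2-O6 at 1.33 Å. Set beside them C7-C8 at 1.54 Å at the product end of the path and H2-O6 at 0.99 Å.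

By bond order is meant the Wiberg bond order in the IAO basis, by charge the IAO charge. And the charge? Partner A has given up 0.31 e of charge at the transition state, and partner B has taken up 0.31 e of charge at the transition state. What of the two bonds that change order? You find a C4-N2 bond order of 1.63 at the transition state and a C8-O6 bond order of 1.31.

How far has each bond come? C7-C4 stands at 79% of its change in bond order, and N2-H2 stands at 43% of its change in bond order. On the new bonds, C7-C8 stands at 44% of its change in bond order and H2-O6 stands at 41% of its change in bond order. At the transition state, C7-C4 is further along than N2-H2. The path has a single stage, and along the path C7-C4 changes before N2-H2. The four forming and breaking bonds have made 52% of their change in bond order on average at the transition state. The blind forecast that the transition state would be late does not hold: the saddle point is central. This step's barrier is better taken from ωB97M-V/def2-TZVP, which on the same geometries gives 82.2 kcal/mol.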